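The forecaster in this case saw the structures, the bonds that change, the level, the medium and what was asked; it saw no number of the calculation. The reaction as drawn is `CC(=O)[N-:1]/[N+:6](C)=[N:5]/C.C=CC[CH:7]=[CH2:2]>>C=CC[C@@H:7]1[N:1](C(C)=O)[N:6](C)[N:5](C)[CH2:2]1`. As drawn, from left to right, this step is a 1,3-dipolar cycloaddition of an azimine to an alkene. Partner A is `C/[N:5]=[N+:6](\C)[N-:1]C(C)=O`, which bears N1, N5 and N6, and partner B is `C=CC[CH:7]=[CH2:2]`, which bears C2 and C7.

The drawing alone fixes a good deal. In partner A the acetyl group stands on N1, which carries the formal negative charge. N6, in the middle, carries the formal positive charge and a methyl group. N5, at the other end, carries a methyl group and is drawn double-bonded to N6. In partner B the terminal double bond C2-C7 bears an allyl group on C7, and the double bond of that allyl group is drawn alike on both sides. N5-C2 forms and N1-C7 forms. N5-N6 drops to a single bond, and C2-C7 drops to a single bond. The product holds a five-membered ring of three nitrogens and two carbons.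

The forecaster judged partner A to be electron-rich and partner B to be a plain alkyl-substituted alkene. It reasoned that the filled orbital of partner A would meet the empty orbital of partner B as the main interaction. The forecaster thought the acetyl group on N1 would temper the nucleophilicity of that end. It reasoned from this pairing toward a single figure for the barrier. The forecaster expected N5-C2 to be the shorter forming bond at the transition state. It reasoned that C2 was open to approach and that N5 carried only a methyl group. It argued that N1 had to bring its acetyl group to the substituted carbon C7 past the allyl chain. The forecaster pictured both forming bonds as still long and both partners as only slightly distorted. It concluded that the transition state would be early.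

The geometry can be taken up next. Along the computed path, the path runs in one stage, and its saddle point has a single imaginary frequency of 348i cm-1. The optimised structure has an N5-C2 distance of 2.06 Å at the transition state, and the forecast of 2.15 Å for N5-C2 was 0.09 Å too long, which counts as a hit. At N1 the structure shows an N1-C7 distance of 2.17 Å, and the forecast of 2.30 Å for N1-C7 was 0.13 Å too long, which counts as a hit. N1-C7 at the transition state, 2.17 Å, is longer than N5-C2, 2.06 Å. The product end of the path has an N5-C2 distance of 1.45 Å at the product end of the path and an N1-C7 distance of 1.48 Å.

How far have the bonds come at the saddle point? Charges are IAO charges and bond orders are Wiberg bond orders in the IAO basis, at B3LYP-D3(BJ)/def2-SVP. The optimised structure has an N5-C2 bond order of 0.43 at the transition state and an N1-C7 bond order of 0.34. For the two bonds drawn double in the partners, the values are an N5-N6 bond order of 1.32 and a C2-C7 bond order of 1.47. N5-C2 has made 43% of its change in bond order, and N1-C7 has made 36% of its change in bond order. On average the two forming bonds stand at 39% of their change in bond order, and the structure has a synchronicity of 0.91 at the transition state. The blind forecast that the transition state would be early holds: the saddle point is early.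

The energies need their convention stated at the outset: unless something else is named, an energy here is an electronic energy at ωB97X-D/def2-TZVP on geometries from B3LYP-D3(BJ)/def2-SVP in the gas phase, and a barrier is counted from the separated molecules. The frontier orbitals of the separated partners come into view here. Partner A has the HOMO of partner A at -6.4 eV at B3LYP-D3(BJ)/def2-SVP and the LUMO of partner A at -2.1 eV at B3LYP-D3(BJ)/def2-SVP. Partner B has the HOMO of partner B at -7.0 eV at B3LYP-D3(BJ)/def2-SVP and the LUMO of partner B at 0.2 eV at B3LYP-D3(BJ)/def2-SVP. Across the two pairings, the gap from the HOMO of partner A to the LUMO of partner B at B3LYP-D3(BJ)/def2-SVP, 6.6 eV, is larger than the gap from the HOMO of partner B to the LUMO of partner A at B3LYP-D3(BJ)/def2-SVP, 4.9 eV. Between the partners, partner A has taken up 0.08 e of charge at the transition state, and partner B has given up 0.08 e of charge at the transition state. The blind forecast that the main interaction would pair the filled orbital of partner A with the empty orbital of partner B does not hold at this level.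

The step as a whole has a reaction energy in electronic energy between the separate, relaxed molecules of the two sides at ωB97X-D/def2-TZVP//B3LYP-D3(BJ)/def2-SVP in the gas phase that comes to -51.6 kcal/mol. The height of the climb remains to be settled. The 10.3 kcal/mol of electronic energy to distort partner A, the 9.1 kcal/mol of electronic energy to distort partner B and the electronic interaction energy of -15.0 kcal/mol between them add up to the barrier of 4.4 kcal/mol in electronic energy above the separated molecules at B3LYP-D3(BJ)/def2-SVP in the gas phase. The calculation arrives at a barrier of 12.7 kcal/mol in electronic energy above the separated molecules at ωB97X-D/def2-TZVP//B3LYP-D3(BJ)/def2-SVP in the gas phase. The blind forecast of 16.0 kcal/mol for the barrier in electronic energy above the separated molecules at ωB97X-D/def2-TZVP//B3LYP-D3(BJ)/def2-SVP in the gas phase was 3.3 kcal/mol too high.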